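Start with what is drawn. `Fc1ccccc1[C:6]#[N+:5][S-:8]` has a phenyl ring on C6, with a fluorine on the ring carbon next to the point of attachment. N5 stands beside C6 and carries the bare terminal sulfur S8, and the formal charges sit on N5 and S8. `[CH2:9]=[CH:7][Se]C` has a methylseleno group on C7, and C9, the other end of its double bond, carries only hydrogens. Each molecule offers two ends, which gives two ways of joining them, and both lead to a five-membered ring with sulfur and nitrogen side by side.

On the path named substituted carbon at sulfur, C6-C9 and S8-C7 form, giving `C[Se][C@H:7]1[CH2:9][C:6](c2ccccc2F)=[N:5][S:8]1`, with the methylseleno carbon bonded to the ring sulfur. On the path named substituted carbon at carbon, C6-C7 and S8-C9 form, giving `C[Se][C@@H:7]1[CH2:9][S:8][N:5]=[C:6]1c1ccccc1F`, with the methylseleno carbon bonded to C6. In both, C7-C9 drops to a single bond, and C6-N5 goes from a drawn triple bond to a drawn double bond.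

The forecaster reasoned that the lone pair on selenium would make C9 the nucleophilic end of the alkene. It reasoned that C6 would be the electrophilic end of the dipole and S8 the soft end. The forecaster pictured C9 attacking C6 with positive charge building on C7, where selenium should stabilise it. On the other pairing the polarities would be mismatched and the help from selenium would be largely lost. A bond from C6 to the bare C9 should also form more readily than one to the substituted C7, given the aryl ring on C6. The forecaster expected that the substituted carbon at sulfur path would have the lower barrier.

Barriers are counted from the separated molecules; unless something else is named they are given in electronic energy, in the gas phase, at ωB97M-V/def2-TZVP//B3LYP-D3(BJ)/def2-SVP. On the height of the two barriers, the blind forecast that the substituted carbon at sulfur path would have the lower barrier does not hold: the barrier in electronic energy above the separated molecules at ωB97M-V/def2-TZVP//B3LYP-D3(BJ)/def2-SVP in the gas phase on the substituted carbon at carbon path, 9.4 kcal/mol, and that on the substituted carbon at sulfur path, 9.3 kcal/mol, are about the same.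

What do the two saddle points look like? At each there are two distances to read: the one from C6 and the one from S8. Take the sulfur path to begin with. Its optimised structure has C6-C9 at 2.19 Å and S8-C7 at 2.92 Å at the transition state of the substituted carbon at sulfur path. The rival saddle point shows C6-C7 at 2.28 Å and S8-C9 at 2.68 Å at the transition state of the substituted carbon at carbon path.

Setting the two barriers side by side, the barrier in electronic energy above the separated molecules at ωB97M-V/def2-TZVP//B3LYP-D3(BJ)/def2-SVP in the gas phase of the substituted carbon at sulfur path and that of the substituted carbon at carbon path lie 0.1 kcal/mol apart, which counts as about the same. The substituted carbon at sulfur path and the substituted carbon at carbon path lie too close to name a winner.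

How far along are the new bonds at these two points? Bond orders are Wiberg bond orders in the IAO basis, at B3LYP-D3(BJ)/def2-SVP. The mean share of their change in bond order that the two forming bonds have made at the transition state of the substituted carbon at carbon path, 28%, and that at the transition state of the substituted carbon at sulfur path, 27%, are about the same, and the transition state is early in both paths. How evenly do the two new bonds share the work on each path? The synchronicity at the transition state of the substituted carbon at sulfur path, 0.80, is smaller than that at the transition state of the substituted carbon at carbon path, 0.98. At the transition state of the substituted carbon at carbon path, S8-C9 and C6-C7 are about equally far along.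

Then come the two ring products. For this pair, the reaction energy in electronic energy between the separate, relaxed molecules of the two sides at ωB97M-V/def2-TZVP//B3LYP-D3(BJ)/def2-SVP in the gas phase on the substituted carbon at carbon path, -53.7 kcal/mol, is lower than that on the substituted carbon at sulfur path, -52.6 kcal/mol. Last come the barriers at the level used for the geometries: the barrier in electronic energy above the separated molecules at B3LYP-D3(BJ)/def2-SVP in the gas phase on the substituted carbon at carbon path, 4.8 kcal/mol, and that on the substituted carbon at sulfur path, 3.9 kcal/mol, are about the same.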